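Two bonds have to be made in `[CH:1]#[N+:7][O-:8].CCO[C:4]1=[CH:5]C(=O)CCC1>>CCO[C@:4]12CCCC(=O)[C@H:5]1[O:8][N:7]=[CH:1]2`: C1-C4 and O8-C5. No bond has to break outright: C1 stays joined to N7, N7 to O8 and C4 to C5. C1-N7 drops to a double bond, and C4-C5 drops to a single bond. N7-O8 is drawn single on both sides.

What do the two partners bring to these bonds? `[CH:1]#[N+:7][O-:8]` is the parent nitrile oxide, a chain of three atoms running from C1, which bears a hydrogen, through N7 to O8, with a formal plus on N7 and a formal minus on O8. `CCO[C:4]1=[CH:5]C(=O)CCC1` is a six-membered ring with a ketone. Its carbon-carbon double bond is C4-C5: C5 is joined to the carbonyl carbon, C4 bears the ethoxy group, and three methylene groups link the carbonyl carbon back to C4.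

Which end of the chain meets which alkene carbon? As drawn, C1 meets C4, the carbon with the ethoxy group, and O8 meets C5, the carbon next to the carbonyl group.

What stands at the end of the step? In `CCO[C@@:4]12[CH:1]=[N:7][O:8][C@@H:5]1C(=O)CCC2`, the atoms C1, N7, O8, C5 and C4 close a new ring, and this ring shares C4-C5 with the six-membered ring. C4 now has four neighbours and no hydrogen: the ethoxy oxygen, C1, C5 and a ring methylene carbon. The neighbours of C5 are its hydrogen, the carbonyl carbon, C4 and O8. The formal charges on N7 and O8 are gone.

How are the two new bonds made? Both belong to the same step, and at the saddle point the reacting atoms form a ring of five atoms.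

No structure was relaxed in a solvent: each number there rests on single points at the gas-phase geometries and is set against the gas phase; energies are electronic, at B3LYP-D3(BJ)/def2-SVP, the barrier counted from the complex of the two partners; 0.5 kcal/mol or less counts as about the same.

The calculation gives this cycloaddition a barrier of 32.1 kcal/mol in the gas phase.

The carbonyl group next to C5 stands unchanged in the product.

With the conductor-like model, acetonitrile lowers the barrier by 2.6 kcal/mol; toluene lowers it by 1.3 kcal/mol.

The ethoxy group stays on C4 in the product.

With SMD, acetonitrile lowers the barrier by 3.2 kcal/mol; toluene lowers it by 1.3 kcal/mol.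

For acetonitrile SMD leaves the barrier 0.6 kcal/mol below the conductor-like model's, the larger of the two gaps between the models.

By charge is meant the IAO charge.

As drawn, the labelled atoms are C1, N7 and O8 of `[CH:1]#[N+:7][O-:8]` and the two alkene carbons C4 and C5 of `CCO[C:4]1=[CH:5]C(=O)CCC1`; at them C1-C4 and O8-C5 form, C1-N7 drops to a double bond, C4-C5 drops to a single bond, and N7-O8 stays single as drawn.

The labelled atoms bear 0.42 e less charge, whatever its sign, at the transition state than at the reactant end of the path.

Take 100 steps computed alike whose labelled atoms bear over 0.10 e less charge, signs aside, at the transition state: acetonitrile in the conductor-like model lowers the barrier in 30 of them, leaves it about the same in 35 and raises it in 35; this step is among the 30 with the lower barrier; in SMD acetonitrile lowers this step's barrier.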